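Which bonds have to be made and which broken? You read them off the labels in this drawing: `CS[C:6](=[S:3])[O:7][CH2:2][CH2:4]c1ccccc1F>>CS[C:6]([SH:3])=[O:7].Fc1ccccc1[CH:4]=[CH2:2]`. The step drawn here, read from left to right, is a Chugaev elimination. Start with H4: the H4-C4 bond breaks, H4-S3 is the new bond, and H4 passes from C4 to S3. Where does the molecule come apart? At C2-O7, which breaks as well. What happens between atoms that remain joined? C4-C2 rises to a double bond, O7-C6 rises to a double bond, and C6-S3 drops to a single bond. At the transition state, the reacting atoms form a ring of six atoms.

What do you have on the left? One molecule, a xanthate ester. Its C6 carries a methylthio group, S3 and O7. O7 is joined to C2, a methylene carbon, and C2 is joined to C4. Besides H4 and one further hydrogen, C4 bears a benzene ring, with fluorine on the ring carbon next to the point of attachment.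

And on the right? Two molecules. One is the fluorinated styrene, with C4 and C2 as its vinyl carbons. The other has C6 bearing the methylthio group, a doubly bonded O7 and S3 with the former H4 on it.

All energies are electronic energies in the gas phase; one set of geometries, optimised at B3LYP-D3(BJ)/def2-SVP, serves both levels; by reaction energy is meant the difference between the separate, relaxed molecules of the two sides. At B3LYP-D3(BJ)/def2-SVP this step's reaction energy is 14.9 kcal/mol; at ωB97M-V/def2-TZVP it is 13.5 kcal/mol; that is a shift of -1.4 kcal/mol. Within the class, over 148 counted steps, the shift has its median at -2.2 kcal/mol; -3.2 kcal/mol to -0.7 kcal/mol holds eight of ten; this step, one of those counted, lies inside that span. As to a further step of the class, the reaction energy at ωB97M-V/def2-TZVP is estimated as the one at B3LYP-D3(BJ)/def2-SVP less 2.2 kcal/mol, allowing 1.5 kcal/mol, as far as that span reaches from the median; that margin is on the change of level alone. Worked on this step, 14.9 kcal/mol less 2.2 kcal/mol makes 12.7 kcal/mol; at ωB97M-V/def2-TZVP the calculation gives 13.5 kcal/mol, 0.8 kcal/mol away, inside the margin.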